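`CC(=O)N(C)[C@]1(C)C[C@@H:4]2[CH:3]=[N:8][C@H:9]1[N:7]=[N:5]2`

The bonds to settle are C4-N5 and N7-C9, in this reaction: `CC(=O)N(C)[C@]1(C)C[C@@H:4]2[CH:3]=[N:8][C@H:9]1[N:7]=[N:5]2>>CC(=O)N(C)[C@]1(C)C[CH:4]=[CH:3][N:8]=[CH:9]1.[N:5]#[N:7]`. The step drawn here, read from left to right, is a retro-Diels-Alder loss of dinitrogen from the bicyclic adduct of an azine and an alkene.

Notes on the drawing. The reactant is a bicycle, and all three of its rings are six-membered. Its bridgeheads are C4 and C9, each bearing one hydrogen, and three two-atom bridges join them. One bridge is the double-bonded pair C3 and N8, and another is the double-bonded pair N5 and N7. The third is a carbon pair: a methylene on C4 and, on C9, a ring carbon carrying a methyl group and an amide nitrogen. That nitrogen has its own methyl group and an acetyl group.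

The product side holds two molecules. One is a single six-membered ring with one nitrogen in it. The other is dinitrogen, made of N5 and N7 and drawn with a triple bond between them. C4-N5 breaks and N7-C9 breaks. In the ring, C4-C3 rises to a double bond, N8-C3 drops to a single bond, and C9-N8 rises to a double bond. No pair of atoms is newly joined: each new double bond stands between atoms already bonded in the reactant.

Reaction energies are differences between the separate, relaxed molecules of the two sides; the geometries come from B3LYP-D3(BJ)/def2-SVP and stay the same at both levels; the comparison is of electronic energies in the gas phase. For this step the calculation gives a reaction energy of -29.7 kcal/mol at B3LYP-D3(BJ)/def2-SVP and of -33.0 kcal/mol at ωB97M-V/def2-TZVP: the reaction energy shifts by -3.3 kcal/mol. In this class, with 538 steps counted, the median shift is -3.1 kcal/mol and eight of ten fall between -3.6 kcal/mol and -2.4 kcal/mol; this step is among those counted and lies inside that span. Given a further step of the class, take 3.1 kcal/mol off its reaction energy at B3LYP-D3(BJ)/def2-SVP to estimate the one at ωB97M-V/def2-TZVP, give or take 0.7 kcal/mol (how far the span above reaches from its median); the margin is on the shift between the two levels alone, not on how accurate either level is. On this step: -29.7 kcal/mol less 3.1 kcal/mol gives -32.8 kcal/mol, where ωB97M-V/def2-TZVP gives -33.0 kcal/mol, 0.2 kcal/mol away, inside the margin.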